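`CC[S@@:2]([CH2:4][CH3:7])=[N:9]S(=O)(=O)c1ccccc1Cl`

Three bonds are at stake, H7-N9, H7-C7 and C4-S2, in the reaction `CC[S@@:2]([CH2:4][CH3:7])=[N:9]S(=O)(=O)c1ccccc1Cl>>[CH2:7]=[CH2:4].CC[S:2][NH:9]S(=O)(=O)c1ccccc1Cl`. The step drawn here, read from left to right, is a syn elimination of a sulfilimine over five centres, the nitrogen taking the beta hydrogen, giving an alkene and a sulfenamide. The reactant, `CC[S:2]([CH2:4][CH3:7])=[N:9]S(=O)(=O)c1ccccc1Cl`, is a sulfilimine: S2 carries two ethyl groups and a double bond to N9. One of those ethyl groups holds the reacting carbons, with C4 as its methylene carbon on S2 and C7 as its methyl carbon, and H7 is one of the three hydrogens on C7. N9 carries a sulfonyl group, whose sulfur is bonded to two oxygens and to a benzene ring. That ring bears a chlorine on the carbon next to the one holding the sulfonyl sulfur. The atoms in play are N9, S2, C4, C7 and H7. H7 passes from C7 to N9: H7-N9 forms and H7-C7 breaks. C4-S2 breaks as well, and C7-C4 rises to a double bond. C4 and C7 make up ethene, `[CH2:7]=[CH2:4]`, with two hydrogens on each carbon. The other product, `CC[S:2][NH:9]S(=O)(=O)c1ccccc1Cl`, is the sulfenamide: S2 holds the second ethyl group and a single bond to N9, and N9 holds the former H7 and the sulfonyl group. Barriers are heights above the reactant at its lowest located minimum; the geometries are those optimised in the gas phase, and a solvent model enters by single-point energies on them; barriers are told in electronic energy, at B3LYP-D3(BJ)/def2-SVP. This step's barrier is 23.1 kcal/mol in the gas phase and 25.6 kcal/mol in a conductor-like polarizable continuum model of toluene: the change of medium shifts the barrier by +2.5 kcal/mol. Across the 75 steps counted in this class, this change of medium moves the barrier by +1.7 kcal/mol in the median; +0.7 kcal/mol to +2.5 kcal/mol covers eight of ten steps; this step, itself counted, lies at the upper edge of that span. Where a further step of this class comes in, add 1.7 kcal/mol to its barrier in the gas phase to estimate the one in the conductor-like model of toluene, in most cases within 1.0 kcal/mol (so far does the span reach from its median); the margin is as wide as the shift scatters in the class and says nothing of a model's accuracy; with 1.0 kcal/mol of margin on 1.7 kcal/mol, eight cases of ten share the sign of the shift, while its size runs from +0.7 kcal/mol to +2.5 kcal/mol. Taking this step as the case, 23.1 kcal/mol plus 1.7 kcal/mol is 24.8 kcal/mol; in the conductor-like model of toluene the calculation finds 25.6 kcal/mol, a distance of 0.8 kcal/mol, inside the margin; had nothing been added, 2.5 kcal/mol would lie between the two.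

How often such an estimate holds was counted on some computed cases of the class; for further cases it may hold less often.

B3LYP-D3(BJ)/def2-SVP puts this step's gas-phase barrier too low: on the same geometries ωB97M-V/def2-TZVP gives 34.6 kcal/mol.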